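Start with what you can read off the drawings. The dipole is `CC(=O)[N-:6]/[N+:3](C)=[N:9]/C`: an acetyl group sits on N6, a methyl group on N3 and another on N9. N3 carries the formal positive charge and N6 the formal negative charge. The alkene of the first member is `CO/[CH:4]=[CH:1]/C`, with a methoxy group on C4 and a methyl group on C1. The alkene of the second member is `C/[CH:1]=[CH:4]/C`, with a methyl group on each of C1 and C4. What has changed, then? One group, the one on C4, methoxy in the first member and methyl in the second. And where does it sit? Right on a reacting atom. Here is the methoxy reaction: `CC(=O)[N-:6]/[N+:3](C)=[N:9]/C.CO/[CH:4]=[CH:1]/C>>CO[C@@H:4]1[N:6](C(C)=O)[N:3](C)[N:9](C)[C@H:1]1C`. N9-C1 forms, N6-C4 forms, C1-C4 drops to a single bond and N9-N3 drops to a single bond. The product `CO[C@H]1[C@H](C)N(C)N(C)N1C(C)=O` has a ring of five atoms.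

What would you expect from the structures alone? The forecaster pictured N6 as the nucleophilic end of the dipole and N9 as the electrophilic end. It reasoned that the oxygen of the methoxy group would polarise the alkene. The forecaster expected C1 to become nucleophilic and C4 to become electrophilic, with C4 able to carry positive character. It argued that nucleophilic C1 would pair with N9 and electrophilic C4 with N6. From methyl groups it expected no such strong push. The forecaster concluded that the methoxy member would have the lower barrier, and it guessed a size for the gap.

What follows is electronic energy at ωB97M-V/def2-TZVP on geometries from B3LYP-D3(BJ)/def2-SVP in the gas phase wherever nothing else is named, with each barrier counted from the separated molecules. The blind forecast that the methoxy member would have the lower barrier holds: the barrier in electronic energy above the separated molecules at ωB97M-V/def2-TZVP//B3LYP-D3(BJ)/def2-SVP in the gas phase for the methoxy member, 6.7 kcal/mol, is lower than that for the methyl member, 11.0 kcal/mol. On the size of the effect: the blind forecast of 3.0 kcal/mol for the gap by which the methoxy member would lie below the other, both barriers taken in electronic energy above the separated molecules at ωB97M-V/def2-TZVP//B3LYP-D3(BJ)/def2-SVP in the gas phase, came out 1.3 kcal/mol too small, which counts as a hit. What does the one group do to the barrier, then? The barrier in electronic energy above the separated molecules at ωB97M-V/def2-TZVP//B3LYP-D3(BJ)/def2-SVP in the gas phase of the methoxy member lies 4.3 kcal/mol below that of the methyl member.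

Now to the transition states themselves. By bond order is meant the Wiberg bond order in the IAO basis, by charge the IAO charge, at B3LYP-D3(BJ)/def2-SVP. The group stands on C4. Then ask about N6-C4, the bond at that carbon. How long is it at each saddle point? The calculation has N6-C4 measuring 2.22 Å at the transition state of the methoxy member, beside N6-C4 measuring 2.19 Å at the transition state of the methyl member. And N9-C1, the bond at the other carbon? N9-C1 at the transition state of the methyl member, 2.18 Å, is longer than that bond at the transition state of the methoxy member, 2.12 Å.

Now set the two bonds of each saddle point against each other. N9-C1 at the transition state of the methoxy member, 2.12 Å, is shorter than N6-C4, 2.22 Å. N9-C1 at the transition state of the methyl member, 2.18 Å, and N6-C4, 2.19 Å, are about the same. N9-C1 and N6-C4 are about equally far along at the transition state of the methyl member. The transition state is early in both members.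

What about the charges on the reacting atoms? The charge on C4 at the transition state of the methoxy member, 0.08 e, is more positive than that at the transition state of the methyl member, -0.10 e. The charge on N9 at the transition state of the methyl member, -0.23 e, and that at the transition state of the methoxy member, -0.22 e, are about the same. At the other carbon the calculation has a charge of -0.13 e on C1 at the transition state of the methoxy member, beside a charge of -0.11 e on C1 at the transition state of the methyl member. Next comes a charge of -0.29 e on N6 at the transition state of the methoxy member, beside a charge of -0.27 e on N6 at the transition state of the methyl member.

Where does the step end? The reaction energy in electronic energy between the separate, relaxed molecules of the two sides at ωB97M-V/def2-TZVP//B3LYP-D3(BJ)/def2-SVP in the gas phase for the methoxy member, -53.9 kcal/mol, is lower than that for the methyl member, -48.1 kcal/mol. And at the level used for the geometries? The barrier in electronic energy above the separated molecules at B3LYP-D3(BJ)/def2-SVP in the gas phase for the methoxy member, -0.6 kcal/mol, is lower than that for the methyl member, 3.9 kcal/mol.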